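When I read a step like this I look at the ring of atoms in which the bonds change, so here is the reaction as drawn: `Cl/[CH:5]=[CH:4]/[CH:9]=[CH2:3].CC(=O)OC[CH:6]=[O:8]>>CC(=O)OC[C@H:6]1[C@@H:5](Cl)[CH:4]=[CH:9][CH2:3][O:8]1`. At the transition state the reacting atoms form a ring of six atoms, C3, C9, C4, C5, C6 and O8, and with acetoxymethyl as the reference group this transition state is endo. The step drawn here, read from left to right, is a hetero-Diels-Alder reaction of a diene with a heterodienophile.

The drawing tells me what has to happen. In the diene, C3 is the open methylene end and C5 carries the chlorine. In the other partner, C6 is the aldehyde carbon, it carries the acetoxymethyl group, and O8 is its oxygen. C5-C6 forms, and C3-O8 forms. C4-C9 rises to a double bond. C5-C4 drops to a single bond, C9-C3 drops to a single bond, and C6-O8 drops to a single bond.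

A synthetic chemist usually meets such a step as one barrier from one level, and the level is easy to skip over. The saddle point and the minima on both sides were optimised at B3LYP-D3(BJ)/def2-SVP, and each other level here is a single point on those structures. How high is the barrier at each level? And how far apart do the levels stand for this one saddle point?

The setting, unless another is named: electronic energy, B3LYP-D3(BJ)/def2-SVP, the gas phase, with a barrier measured from the separated molecules. The calculation starts from the level of the optimisation, with a barrier of 16.8 kcal/mol at B3LYP-D3(BJ)/def2-SVP in the gas phase, in electronic energy, above the separated molecules. The second level brings a barrier of 15.4 kcal/mol at PBE0-D3(BJ)/def2-SVP//B3LYP-D3(BJ)/def2-SVP in the gas phase, in electronic energy, above the separated molecules. The third level brings a barrier of 25.8 kcal/mol at ωB97X-D/def2-TZVP//B3LYP-D3(BJ)/def2-SVP in the gas phase, in electronic energy, above the separated molecules.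

What about the product side of the step? The level of the optimisation assigns a reaction energy of -28.3 kcal/mol at B3LYP-D3(BJ)/def2-SVP in the gas phase, in electronic energy, between the separate, relaxed molecules of the two sides. Next stands a reaction energy of -36.1 kcal/mol at PBE0-D3(BJ)/def2-SVP//B3LYP-D3(BJ)/def2-SVP in the gas phase, in electronic energy, between the separate, relaxed molecules of the two sides. The third level assigns a reaction energy of -26.5 kcal/mol at ωB97X-D/def2-TZVP//B3LYP-D3(BJ)/def2-SVP in the gas phase, in electronic energy, between the separate, relaxed molecules of the two sides.

Now back to the barrier, set against the level of the optimisation. In electronic energy in the gas phase, the change from B3LYP-D3(BJ)/def2-SVP to PBE0-D3(BJ)/def2-SVP//B3LYP-D3(BJ)/def2-SVP lowers the barrier, counted from the separated molecules, by 1.4 kcal/mol. In electronic energy in the gas phase, the change from B3LYP-D3(BJ)/def2-SVP to ωB97X-D/def2-TZVP//B3LYP-D3(BJ)/def2-SVP raises the barrier, counted from the separated molecules, by 9.0 kcal/mol.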